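`C/[C:5]([CH:3]=[CH2:7])=[CH:6]\COC/[CH:1]=[CH:4]/F`

Start with what sits on the reacting carbons. C4 carries a fluorine, and C1, its double-bond partner, carries a methylene group. C5 carries a methyl group and C6 carries a methylene group. C3 has only a hydrogen, and C7 is a bare methylene end. A short chain of methylene, ether oxygen and methylene joins C6 to C1, so the two reacting parts belong to one molecule. The step as drawn is `C/[C:5]([CH:3]=[CH2:7])=[CH:6]\COC/[CH:1]=[CH:4]/F>>C[C:5]1=[CH:3][CH2:7][C@@H:4](F)[C@@H:1]2COC[C@H:6]12`.

As drawn, from left to right, this step is an intramolecular Diels-Alder reaction.

Two new bonds form, C7-C4 and C6-C1. C3-C5 rises to a double bond, while C7-C3, C5-C6 and C4-C1 each drop to a single bond. The drawn product holds a five-membered ring with the oxygen in it, fused to a six-membered carbocycle.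

From these structures the forecaster reasoned that a lone fluorine and a lone methyl group gave little electronic bias. The forecaster concluded that both bonds should form in one event. The forecaster expected the chain to hold C6 near C1, so C6-C1 should change before C7-C4. It reasoned that the fluorine would make C4 reluctant to engage, and that this would add to the delay at C7-C4. The forecaster expected the barrier of an ordinary thermal cycloaddition, somewhat lowered by the link between the two parts. The forecaster judged the step moderately exothermic and expected a transition state in a central position.

Now to the calculation. The setting, unless another is named: electronic energy, B3LYP-D3(BJ)/def2-SVP, the gas phase, with a barrier measured from the minimum at the reactant end of the path. Throughout, by bond order is meant the Wiberg bond order in the IAO basis.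

Watch C7-C4 and C6-C1: the point at 3% of the stretch of the path in which the bonds change has an electronic energy at B3LYP-D3(BJ)/def2-SVP in the gas phase of 11.4 kcal/mol above the minimum at the reactant end of the path, with 2.75 Å for C7-C4 (bond order 0.05), 2.61 Å for C6-C1 (0.06).

Where does the transition state lie? The transition state comes at 44% of the stretch of the path in which the bonds change. The blind forecast that the transition state would be central does not hold: at the transition state the two forming bonds stand, on average, at 33% of their change in bond order; under 40% counts as early and over 60% as late, so it is early; the per cent of the stretch measures something else, the place on the way.

How high is that saddle point? The climb to it comes out as a barrier that comes to 25.7 kcal/mol in electronic energy above the minimum at the reactant end of the path at ωB97M-V/def2-TZVP//B3LYP-D3(BJ)/def2-SVP in the gas phase. Beside it stands a barrier that comes to 20.2 kcal/mol in electronic energy above the minimum at the reactant end of the path at B3LYP-D3(BJ)/def2-SVP in the gas phase. The blind forecast of 27.0 kcal/mol for the barrier in electronic energy above the minimum at the reactant end of the path at B3LYP-D3(BJ)/def2-SVP in the gas phase proved 6.8 kcal/mol too high.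

Do C7-C4 and C6-C1 change one after the other, or side by side? The blind forecast that C6-C1 would change before C7-C4 along the path does not hold: along the path C7-C4 and C6-C1 change together. At the transition state, C7-C4 and C6-C1 are about equally far along. Across the stretch, C7-C4 is half changed at 54% of the stretch of the path in which the bonds change, and C6-C1 is half changed at 55% of that stretch. For the path as a whole, the blind forecast that the path would run in one stage holds: the path runs in one stage.

Then look again at C7-C4 and C6-C1: the point at 51% of the stretch of the path in which the bonds change has an electronic energy at B3LYP-D3(BJ)/def2-SVP in the gas phase of 19.5 kcal/mol above the minimum at the reactant end of the path, with 2.20 Å for C7-C4 (bond order 0.44), 2.18 Å for C6-C1 (0.42).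

The path goes on beyond the point at 51% of that stretch: the energy there is still 64.4 kcal/mol above the minimum at the product end of the path. The step has a reaction energy of -44.9 kcal/mol in electronic energy between the minima at the two ends of the path at B3LYP-D3(BJ)/def2-SVP in the gas phase.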